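Let us put the bonds that change on the board, read straight off the drawing: `C[CH:4]([OH:8])[CH:1](O)[O:6]O>>C[CH:4]([O:6]O)[CH:1](O)[OH:8]`. We have a three-carbon chain with a methyl end; the middle carbon bears a hydroxyl group, and the terminal carbon bears a hydroxyl group and a hydroperoxy group. The hydroxyl and hydroperoxy groups on neighbouring carbons trade places: C1-O8 forms, C4-O6 forms, C1-O6 breaks, C4-O8 breaks. The four reacting atoms close a ring of four at the transition state.

Reactant end of the path, transition state, product end: in that order, the labelled atoms' IAO charges, at B3LYP-D3(BJ)/def2-SVP, in e: C1 0.27, 0.30, 0.27; O6 -0.22, -0.51, -0.23; C4 0.07, 0.11, 0.09; O8 -0.53, -0.56, -0.53. O6 is the inner oxygen of the hydroperoxy group, the one tied to carbon on one side and to the outer peroxide oxygen on the other, and for this atom the calculation finds that O6 is more negative at the transition state than at either end of the path: by 0.29 e than at the reactant end, by 0.28 e than at the product end. Signs left aside, there is more charge on the labelled atoms at the transition state than at the reactant end of the path or at the product end.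

Once more in the order reactant end of the path, transition state, product end, the bonds that change have these Wiberg orders (IAO basis, at B3LYP-D3(BJ)/def2-SVP): C1-O8 0.03, 0.39, 0.99; C4-O6 0.03, 0.26, 0.95; C1-O6 0.96, 0.09, 0.03; C4-O8 0.95, 0.52, 0.01. C1-O6 is the link between the terminal carbon and the hydroperoxy group, while C4-O6 is the link of that same oxygen to the middle carbon, the one next to the methyl group; of the bonds that form or break, C1-O6, which breaks, has come furthest at the transition state, 93% of its change in bond order, and C4-O6, which forms, least, 25%. A synchronicity of 1 would mean that the bonds that form or break (C1-O8, C4-O6, C1-O6 and C4-O8) have all gone through the same share of their change in bond order at the transition state; it is 0.72. The Wiberg orders of an atom's own changing bonds, summed at the reactant end of the path, then at the transition state, then at the product end: O6 (C4-O6 and C1-O6): 0.99, 0.35, 0.98, with its lowest value at the transition state. Where a labelled atom with two or more changing bonds is more negative at the transition state than at either end of the path, the sum of these bonds' orders is lowest at the transition state, by 0.10 or more against both ends, in 95 of every 100 such atoms in the steps computed for this set as this one was, neither lowest nor highest by that much in 5, and highest in 0; O6 belongs to the 95 with the lowest sum at the transition state.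

For this swap of the hydroxyl and hydroperoxy groups across the bond between the two carbons, we get from the computation a 75.5 kcal/mol barrier in electronic energy above the minimum at the reactant end of the path at ωB97M-V/def2-TZVP//B3LYP-D3(BJ)/def2-SVP in the gas phase.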